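The groups at the reacting atoms can be read directly from the drawing: `C[N+:3](C)(C)[N-:9][C:2](=[O:5])[c:4]1ccc(Cl)cc1>>C[N:3](C)C.Clc1cc[c:4]([N:9]=[C:2]=[O:5])cc1`.

The step drawn here, read from left to right, is a Curtius-type rearrangement of an N-acyl aminimide, the carbon group passing from the acyl carbon to nitrogen as the tertiary amine leaves.

The reactant is one molecule, neutral overall, with its two formal charges on adjacent nitrogen atoms. N3 carries three methyl groups and the formal positive charge. N9 carries the formal negative charge and has two neighbours, N3 and the acyl carbon C2. C2 bears a double bond to the oxygen O5 and a single bond to C4. C4 is a carbon of a six-membered benzene ring, and a chlorine atom stands on the ring position para to C4. Acyl carbon, anionic nitrogen and ammonium nitrogen thus form a chain of three atoms, with the ring on its acyl end.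

Two bonds break, N9-N3 and C4-C2. C4-N9 forms in the same step, and C2-N9 rises to a double bond. One product, `C[N:3](C)C`, is trimethylamine, its N3 now uncharged. The other, `[O:5]=[C:2]=[N:9][c:4]1ccc(Cl)cc1`, is para-chlorophenyl isocyanate, in which N9, also uncharged, bears the ring at C4, and C2 has N9 and O5 as its two neighbours.

Harmonic frequencies, geometries and energies all come from B3LYP-D3(BJ)/def2-SVP, gas phase; both barriers are heights above the reactant at its lowest located minimum; throughout this class one molecule passes through the saddle point. The energy that vibrations keep at absolute zero, the zero-point energy, differs between starting point and saddle point: that difference is added to the electronic barrier. A barrier of 31.7 kcal/mol with zero-point energy stands beside this step's electronic barrier of 35.7 kcal/mol: the correction is -4.0 kcal/mol. Four in five corrections among 33 counted steps of this class fall between -4.2 kcal/mol and -3.9 kcal/mol; the median is -4.0 kcal/mol; the step told here lies inside that range. On a further step of the class take 4.0 kcal/mol off the electronic barrier and keep a margin of 0.2 kcal/mol: that held in at least four of five counted steps. Checked on this step itself: 31.7 kcal/mol from the rule, 31.7 kcal/mol from the calculation, a distance of 0.0 kcal/mol, inside the margin.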